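Here are the bonds to make and break in `O=[c:9]1[o:1][n:6][c:5](-[c:3]2ccc(F)nc2)[o:4]1>>O=[C:9]=[O:1].Fc1cc[c:3]([N:6]=[C:5]=[O:4])cn1`: C3-N6 forms, while C3-C5, N6-O1 and C9-O4 break. The left side carries a five-membered ring, and a fluorinated pyridine ring hangs on it. On the right stand two separate molecules, and C3 of the pyridine ring now carries N6. C5-O4 rises to a double bond and O1-C9 rises to a double bond. As drawn, from left to right, this step is a loss of carbon dioxide from a dioxazolone to an isocyanate (the Lossen type).

What you want from this step is its barrier, and I will ask three questions about it. How high is the saddle point? How far does that height move as you go from one kind of energy to the next? From where on the path do you start the count?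

Before any energy, fix the convention: barriers are counted from the reactant at its lowest located minimum; unless something else is named they are given in electronic energy, in the gas phase, at ωB97M-V/def2-TZVP//B3LYP-D3(BJ)/def2-SVP. For the bare saddle point you get a barrier in electronic energy above the reactant at its lowest located minimum at ωB97M-V/def2-TZVP//B3LYP-D3(BJ)/def2-SVP in the gas phase that comes to 44.4 kcal/mol.

Now walk up the ladder of energies, one kind at a time. Where do you land once the vibrations enter through their zero-point energy? You land on a barrier in electronic energy with zero-point energy above the reactant at its lowest located minimum at ωB97M-V/def2-TZVP//B3LYP-D3(BJ)/def2-SVP in the gas phase that comes to 41.2 kcal/mol. Seen as a shift, going from electronic energy to electronic energy with zero-point energy at B3LYP-D3(BJ)/def2-SVP in the gas phase lowers the barrier, counted from the reactant at its lowest located minimum, by 3.2 kcal/mol. What about enthalpy? Here you meet a barrier in enthalpy above the reactant at its lowest located minimum at ωB97M-V/def2-TZVP//B3LYP-D3(BJ)/def2-SVP in the gas phase that comes to 42.0 kcal/mol. And free energy? The ladder goes on with a barrier in free energy (harmonic, 1 atm) above the reactant at its lowest located minimum at ωB97M-V/def2-TZVP//B3LYP-D3(BJ)/def2-SVP in the gas phase that comes to 40.0 kcal/mol.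

The soft vibrations get a treatment of their own. In the treatment of low modes after Grimme, each vibration's entropy lies between that of a harmonic oscillator and that of a free rotor, the softer the vibration the closer to the rotor, while zero-point energy and enthalpy stay harmonic. With that treatment you arrive at a barrier in free energy (low modes after Grimme, 1 atm) above the reactant at its lowest located minimum at ωB97M-V/def2-TZVP//B3LYP-D3(BJ)/def2-SVP in the gas phase that comes to 40.4 kcal/mol.

The last rung is the standard state. Change it and you read a barrier in free energy (harmonic, 1 M) above the reactant at its lowest located minimum at ωB97M-V/def2-TZVP//B3LYP-D3(BJ)/def2-SVP in the gas phase that comes to 40.0 kcal/mol. Beside it stands a barrier in free energy (low modes after Grimme, 1 M) above the reactant at its lowest located minimum at ωB97M-V/def2-TZVP//B3LYP-D3(BJ)/def2-SVP in the gas phase that comes to 40.4 kcal/mol.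

Now the starting point. Every barrier so far begins at one zero, and the path offers you a second. Take its own reactant end and you find a barrier in electronic energy above the minimum at the reactant end of the path at ωB97M-V/def2-TZVP//B3LYP-D3(BJ)/def2-SVP in the gas phase that comes to 44.1 kcal/mol.

Where does the step lead? The calculation has a reaction energy in electronic energy between the minima at the two ends of the path at B3LYP-D3(BJ)/def2-SVP in the gas phase that comes to -46.5 kcal/mol. The step ends with a reaction energy in electronic energy between the minima at the two ends of the path at ωB97M-V/def2-TZVP//B3LYP-D3(BJ)/def2-SVP in the gas phase that comes to -41.1 kcal/mol.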